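In `COc1ccc([C:1]([O:3][CH2:4][CH:2]=[CH2:9])=[S:5])cc1>>COc1ccc([C:1](=[O:3])[S:5][CH2:9][CH:2]=[CH2:4])cc1`, the bond to be made is S5-C9, from the thiocarbonyl sulfur to the terminal alkene carbon, and the bond to be broken is O3-C4, from the ester oxygen to the allylic methylene carbon. The reactant is a thionoester: C1 carries a double bond to S5, a single bond to O3, and an aromatic ring attached directly to it, with a methoxy group in the para position of that ring. O3 bears an allyl group, in which C4 is joined to C2, and C2 is joined by a double bond to C9. The allyl part carries no further group: C4 and C9 are methylene carbons, and C2 bears one hydrogen. At the saddle point the reacting atoms C1, O3, C4, C2, C9 and S5 form a ring of six atoms in a boat shape. C1-O3 rises to a double bond and S5-C1 drops to a single bond. C4-C2 rises to a double bond and C2-C9 drops to a single bond. The product is a thioester: S5 now bears the allyl group through C9, and C4 is the new terminal alkene carbon. This reaction's class has a card (a summary in numbers, counted over reactions of one class), which rests on 31 reactions of our own computing; each is, as drawn, a [3,3] rearrangement of an O-allylic thiono compound to the S-allylic thiolo compound, drawn as one step; they all start from an O-allylic S-methyl xanthate, N,N-dimethylthionocarbamate, O-methyl thionocarbonate or thionoacetate whose allyl part bears one group, an aromatic ring, on the middle carbon, an O-allyl S-aryl xanthate, or an O-allyl thionoester with an aromatic ring on the thiocarbonyl carbon; where a reaction has more than one path, the card counts the one that passes through a boat-shaped saddle point. All energies here are electronic, at ωB97M-V/def2-TZVP//B3LYP-D3(BJ)/def2-SVP in the gas phase, and a barrier is measured from the minimum at the reactant end of the path. The barriers on the card centre on a median of 29.6 kcal/mol and, for eight of ten, stay between 27.4 kcal/mol and 32.3 kcal/mol. On its own members, one left out at a time, the card's estimate errs by 1.4 kcal/mol on the mean and stays within two kcal/mol for 61% of them. For this reaction the estimate, the median of the other members, is 29.5 kcal/mol. Calculated, this reaction's barrier is 32.6 kcal/mol. That lies over the upper end of the span of the card's middle eight tenths. The estimate missed by 3.1 kcal/mol, too low; that is larger than the card's mean error of 1.4 kcal/mol. At the saddle point, in eight of ten of the card's reactions S5-C9 measures between 2.49 Å and 2.61 Å; the card's estimate is 2.55 Å, the calculated length 2.54 Å; in eight of ten of the card's reactions O3-C4 measures between 1.84 Å and 1.91 Å; the card's estimate is 1.89 Å, the calculated length 1.89 Å.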